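For the step `CC[N+:1](=[CH2:4])[O-:6].N#CC[N:2]=[CH2:3]>>CC[N:1]1[CH2:4][N:2](CC#N)[CH2:3][O:6]1`, which bonds change between which labelled atoms, and what is its barrier?

In `CC[N+:1](=[CH2:4])[O-:6]` the nitrogen N1 carries an ethyl group, a double bond to the methylene carbon C4 and a single bond to O6; N1 bears the formal positive charge and O6 the formal negative one. In `N#CC[N:2]=[CH2:3]` the methylene carbon C3 is joined by a double bond to N2, and N2 carries a cyanomethyl group, which places the cyano group one carbon away from N2. C4 and C3 each carry two hydrogens.

As drawn, from left to right, this step is a 1,3-dipolar cycloaddition of a nitrone to an imine.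

The nitrone supplies the three-atom chain C4, N1, O6, and the imine supplies the two-atom unit N2, C3. Two bonds form. The new bond C4-N2 links the methylene end of the nitrone to the imine nitrogen, and the new bond O6-C3 links the nitrone oxygen to the methylene carbon of the imine. In the same step C4-N1 drops to a single bond, and N2-C3 drops to a single bond. The link N1-O6 is a single bond in both drawings. At the saddle point the reacting atoms form a ring of five atoms, and the transition state is exo.

The product `CC[N:1]1[CH2:4][N:2](CC#N)[CH2:3][O:6]1` is an uncharged five-membered ring of N1, C4, N2, C3 and O6, in which N1 bears the ethyl group and N2 the cyanomethyl group, and each of the two methylene carbons stands between two ring heteroatoms.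

Geometries from B3LYP-D3(BJ)/def2-SVP; on them electronic energies in the gas phase, barriers from the separated molecules. From B3LYP-D3(BJ)/def2-SVP to B3LYP-D3(BJ)/def2-TZVP this step's barrier goes from 6.9 kcal/mol to 10.9 kcal/mol: by +4.0 kcal/mol. Among the 56 steps of its class computed alike the median move is +5.1 kcal/mol; between +4.1 kcal/mol and +6.5 kcal/mol lie eight of ten: this step lies under the lower end of that span. The barrier at B3LYP-D3(BJ)/def2-SVP with the class's median added came within 1.4 kcal/mol of the barrier at B3LYP-D3(BJ)/def2-TZVP in eight of ten or more of these steps: allow for as much on a next step of the class. This step's own sum, 12.0 kcal/mol, misses its barrier at B3LYP-D3(BJ)/def2-TZVP by 1.1 kcal/mol: within the allowance; that allowance is the span's longer side: a step can lie beyond the nearer end of the span and within the allowance; with nothing added the two barriers lie 4.0 kcal/mol apart; this step is itself among the 56 steps counted.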